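`CO[c:7]1o[cH:8][cH:3][cH:2]1.FC(F)(F)c1cccc([CH:6]=[O:1])c1`

What does replacing the 3-(trifluoromethyl)phenyl group on C6 by a 2-chlorophenyl group do to the barrier and the transition state of this cycloaddition?

The furan `COc1ccco1` meets the aldehyde `O=Cc1cccc(C(F)(F)F)c1` in one member and the aldehyde `O=Cc1ccccc1Cl` in the other. The first member, with its reacting atoms labelled, is drawn as `CO[c:7]1o[cH:8][cH:3][cH:2]1.FC(F)(F)c1cccc([CH:6]=[O:1])c1>>CO[C@@:7]12O[C@@H:8]([CH:3]=[CH:2]1)[C@@H:6](c1cccc(C(F)(F)F)c1)[O:1]2`. The furan ring has five atoms: its oxygen, C7, C2, C3 and C8. C7 carries the methoxy group and C8 carries a hydrogen. C6 is the aldehyde carbon, double-bonded to O1, and it carries a hydrogen and the aryl ring. Two bonds form, C8-C6 and C7-O1. C6-O1 drops to a single bond, C8-C3 and C2-C7 drop to single bonds, and C3-C2 rises to a double bond. The aryl ring that varies therefore stands directly on C6, an atom that gains a bond. Its substituent stands further off: the trifluoromethyl group is at the meta position of that ring, and the chlorine is at the ortho position, on the ring carbon next to the one that bears C6.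

From the structures one would expect the barrier to depend on how low the aldehyde's empty orbital lies and how much positive character C6 could sustain. The forecaster reasoned that groups pulling density from the aryl ring should lower the barrier. The forecaster judged that the meta trifluoromethyl group would pull density from the carbonyl with no steric consequence at C6. The forecaster thought that the ortho chlorine would pull too, but that lone-pair donation would offset part of this. The forecaster expected the chlorine to stand in the way around C6 and to twist the aryl ring away from the carbonyl. The forecaster concluded that the 3-(trifluoromethyl)phenyl member would have the lower barrier, and it expected a gap clearly beyond the noise.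

The setting, unless another is named: electronic energy, ωB97M-V/def2-TZVP//B3LYP-D3(BJ)/def2-SVP, the gas phase, with a barrier measured from the separated molecules. The blind forecast that the 3-(trifluoromethyl)phenyl member would have the lower barrier does not hold: the barrier in electronic energy above the separated molecules at ωB97M-V/def2-TZVP//B3LYP-D3(BJ)/def2-SVP in the gas phase for the 3-(trifluoromethyl)phenyl member, 13.8 kcal/mol, is higher than that for the 2-chlorophenyl member, 12.2 kcal/mol. On the size of the gap, the blind forecast of 1.5 kcal/mol for the gap by which the 3-(trifluoromethyl)phenyl member would lie below the other, both barriers taken in electronic energy above the separated molecules at ωB97M-V/def2-TZVP//B3LYP-D3(BJ)/def2-SVP in the gas phase, came out 3.1 kcal/mol too large. Stated from one member to the other, the barrier in electronic energy above the separated molecules at ωB97M-V/def2-TZVP//B3LYP-D3(BJ)/def2-SVP in the gas phase of the 3-(trifluoromethyl)phenyl member lies 1.6 kcal/mol above that of the 2-chlorophenyl member.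

Now the transition state of each member. The varied group stands on C6. The bonds to ask about next are C8-C6, then C7-O1, and then the charges on the atoms at their ends. By bond order is meant the Wiberg bond order in the IAO basis, by charge the IAO charge, at B3LYP-D3(BJ)/def2-SVP. The two members are about the same in the C8-C6 distance, the C7-O1 distance, the charge on C8, the charge on C7, the charge on C6 and the charge on O1, all at the transition state.

How evenly do the two new bonds change in each member? C8-C6 is further along than C7-O1 at the transition state of the 2-chlorophenyl member, and C8-C6 is further along than C7-O1 at the transition state of the 3-(trifluoromethyl)phenyl member. Along the path, the transition state is central in both members.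

As for where the step ends, the reaction energy in electronic energy between the separate, relaxed molecules of the two sides at ωB97M-V/def2-TZVP//B3LYP-D3(BJ)/def2-SVP in the gas phase for the 2-chlorophenyl member, -6.5 kcal/mol, is lower than that for the 3-(trifluoromethyl)phenyl member, -4.6 kcal/mol. Finally, the barrier in electronic energy above the separated molecules at B3LYP-D3(BJ)/def2-SVP in the gas phase for the 2-chlorophenyl member, 10.9 kcal/mol, is lower than that for the 3-(trifluoromethyl)phenyl member, 12.7 kcal/mol.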